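Look at the drawn reactant with me before anything else: `N[C:5]1=[N:8][C:1](=O)[NH:3]C1`. You see a five-membered ring. C5 carries an amino group outside the ring and is drawn with a double bond to N8. N8 is joined to C1, the carbonyl carbon, and C1 is joined to N3, which bears a hydrogen. A methylene group links N3 back to C5. Now the product, `N[C:5]1([N:8]=[C:1]=O)C[NH:3]1`. Here a three-membered ring holds C5, the methylene carbon and N3, and C5 bears both the amino group and an isocyanate group made of N8, C1 and the oxygen.

Which bonds must change? N3-C5 forms and N3-C1 breaks. As drawn, C5-N8 drops to a single bond and C1-N8 rises to a double bond. The reacting atoms N3, C1, N8 and C5 form a ring of four atoms at the transition state.

What would you say from the structures alone? The forecaster reasoned that the lone pair on N3 would attack C5, with the double bond to N8 expected to take up the electrons. It pictured a passing arrangement in which N3 would be bonded to C1 and C5 at once, and it thought that N3-C1 would open only afterwards. It therefore expected N3-C5 to change before N3-C1, along a path that should run in two stages through one saddle point. The forecaster judged that the product should lie above the reactant in energy, since a small ring would be made and conjugation would be given up. The transition state should then be late, and the forecaster thought the barrier would reflect these costs.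

Now walk the path. Two conventions are needed: barriers are counted from the minimum at the reactant end of the path; unless something else is named they are given in electronic energy, in the gas phase, at B3LYP-D3(BJ)/def2-SVP; and the bond orders are of Wiberg's kind, in the IAO basis.

Where do N3 and its two partners stand in the opening part of the stretch? In the calculation, 25% into the stretch of the path in which the bonds change, the electronic energy at B3LYP-D3(BJ)/def2-SVP in the gas phase stands at 33.1 kcal/mol above the minimum at the reactant end of the path; N3-C5 is 2.22 Å long (bond order 0.04), N3-C1 is 1.58 Å long (0.86).

And where does the saddle point sit? The transition state lies at 71% of the stretch of the path in which the bonds change. The climb to it comes out as a barrier of 67.6 kcal/mol in electronic energy above the minimum at the reactant end of the path at B3LYP-D3(BJ)/def2-SVP in the gas phase. Recomputing the energy on the same geometries yields a barrier of 68.3 kcal/mol in electronic energy above the minimum at the reactant end of the path at ωB97M-V/def2-TZVP//B3LYP-D3(BJ)/def2-SVP in the gas phase. On the height, the blind forecast of 55.0 kcal/mol for the barrier in electronic energy above the minimum at the reactant end of the path at B3LYP-D3(BJ)/def2-SVP in the gas phase was 12.6 kcal/mol too low. As to the position of the saddle point: the blind forecast that the transition state would be late holds: judged by how far the bond changes have come, the transition state is late.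

Keep your eye on the same two bonds at N3 and move on toward the product end. There, 97% into the stretch of the path in which the bonds change, the electronic energy at B3LYP-D3(BJ)/def2-SVP in the gas phase stands at 54.4 kcal/mol above the minimum at the reactant end of the path; N3-C5 is 1.59 Å long (bond order 0.83), N3-C1 is 2.38 Å long (0.05).

How are the two changes spread along the path? N3-C1 is half changed at 51% of the stretch of the path in which the bonds change, and N3-C5 is half changed at 71% of that stretch. Concerning the sequence, the blind forecast that N3-C5 would change before N3-C1 along the path has the numbers leaning against it: they put N3-C1 ahead, though not by enough on every measure for a firm call. The forecast that the path would run in two stages does not hold: along the path the bonds change in one stage.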